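Let us start with what stands on the board. One partner is `C[C:4](C)=[CH:7]N`: a carbon-carbon double bond between C4 and C7, with two methyl groups on C4 and an amino group on C7. The other partner is `N[CH:3]=[O:2]`: a carbon-oxygen double bond between C3 and O2, and C3 carries an amino group as well. The product is `C[C:4]1(C)[O:2][CH:3](N)[CH:7]1N`, a ring of four atoms, one of them oxygen. To get there, C7-C3 forms and C4-O2 forms. C4-C7 drops to a single bond, and C3-O2 drops to a single bond. At the transition state the reacting atoms form a ring of four atoms.

What would somebody say who has only these drawings? The forecaster reasoned that a thermal closure of a four-membered ring should be electronically disfavoured if both new bonds grow evenly, so the path should be lopsided and polarised. It reasoned that the amino group on C3 pushes electron density onto O2, and that O2 would therefore reach toward C4. Electron density would then shift toward C7, and C7 would close onto C3 afterwards. The forecaster thought the two methyl groups on C4 would steady the partial charge developing there, so the change in C4-O2 was expected to come before that in C7-C3. The forecaster argued that the forming bonds go against the natural charges of the enamine partner, so the barrier should be high. It expected the transition state to lie roughly midway between the two ends. It also expected one continuous stage, since the forecaster judged that the charge-separated species following complete closure of C4-O2 would lack stabilisation.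

Now we walk along the computed path, and we need our conventions: unless something else is named, an energy here is an electronic energy at B3LYP-D3(BJ)/def2-SVP in the gas phase, and a barrier is counted from the complex of the two partners. One more convention before any bond is weighed: the bond orders are of Wiberg's kind, in the IAO basis and the charges are IAO charges.

We look at the two new contacts near the top of the profile: at 48% of the stretch of the path in which the bonds change the electronic energy at B3LYP-D3(BJ)/def2-SVP in the gas phase is 65.3 kcal/mol above the complex of the two partners, with C7-C3 at 1.91 Å (bond order 0.56), C4-O2 at 1.98 Å (0.41). Where exactly is the saddle point? In the calculation the transition state comes at 42% of the stretch of the path in which the bonds change. On that location, the blind forecast that the transition state would be central holds: judged by how far the bond changes have come, the transition state is central.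

How high is the top? The path itself has a barrier in electronic energy above the complex of the two partners at B3LYP-D3(BJ)/def2-SVP in the gas phase that comes to 66.3 kcal/mol. A single-point energy on the same geometry yields a barrier in electronic energy above the complex of the two partners at ωB97M-V/def2-TZVP//B3LYP-D3(BJ)/def2-SVP in the gas phase that comes to 64.6 kcal/mol. The blind forecast of 42.0 kcal/mol for the barrier in electronic energy above the complex of the two partners at B3LYP-D3(BJ)/def2-SVP in the gas phase was 24.3 kcal/mol too low.

Next we ask how each new bond progresses. For the carbon-carbon contact, C7-C3 reaches half of its change at 42% of the stretch of the path in which the bonds change. For the carbon-oxygen contact, C4-O2 reaches half of its change at 51% of that stretch. As to the sequence, the blind forecast that C4-O2 would change before C7-C3 along the path has the numbers leaning against it: they put C7-C3 ahead, though not by enough on every measure for a firm call.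

Then we go to the product end and look at the same two bonds in the closing ring: at 99% of the stretch of the path in which the bonds change the electronic energy at B3LYP-D3(BJ)/def2-SVP in the gas phase is 28.6 kcal/mol above the complex of the two partners, with C7-C3 at 1.60 Å (bond order 0.92), C4-O2 at 1.60 Å (0.84). Concerning the overall form of the profile, the blind forecast that the path would run in one stage holds: the path runs in one stage.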